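`C[N:4](C)C.CC[C@H](C)[CH2:9][Cl:1]`

Trust the drawing first and nothing else yet. N4 bears three methyl groups. C9 is a methylene carbon holding Cl1, and its neighbour is a stereocentre with a methyl group and an ethyl group. The whole change, as drawn, is `C[N:4](C)C.CC[C@H](C)[CH2:9][Cl:1]>>CC[C@H](C)[CH2:9][N+:4](C)(C)C.[Cl-:1]`. Read across the arrow, N4-C9 forms and C9-Cl1 breaks; N4 ends with a positive formal charge, and Cl1 ends as a free chloride anion.

The step drawn here, read from left to right, is a Menshutkin reaction (an amine with an alkyl halide).

From these structures one would expect the amine to attack C9 from the side opposite Cl1 and displace chloride in one concerted substitution. The forecaster reasoned that the branch next to C9 would raise the barrier. The forecaster judged chloride a decent leaving group, and it thought the amine a good nucleophile. The forecaster inferred a figure for the barrier from these points. The forecaster reasoned that C9-Cl1 should lengthen while N4-C9 is still long, and it expected C9-Cl1 to change before N4-C9. The forecaster judged the transition state to be central. The forecaster pictured one continuous stage with no intermediate.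

Each of those claims now needs testing against numbers. The level is B3LYP-D3(BJ)/ma-def2-SVP (with p functions on hydrogen) in a conductor-like polarizable continuum model of acetonitrile and the energies are given in electronic energy, unless something else is named; a barrier is counted from the complex of the two partners; the geometries were optimised in that medium too. By bond order is meant the Wiberg bond order in the IAO basis.

Begin with the two bonds at C9. What do N4-C9 and C9-Cl1 measure near the start of the stretch? 3% into the stretch of the path in which the bonds change, the electronic energy at B3LYP-D3(BJ)/ma-def2-SVP (with p functions on hydrogen) in a conductor-like polarizable continuum model of acetonitrile stands at 3.9 kcal/mol above the complex of the two partners; N4-C9 is 2.69 Å long (bond order 0.04), C9-Cl1 is 1.96 Å long (0.85).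

Where, then, does the transition state lie? The transition state comes at 38% of the stretch of the path in which the bonds change. As to its place on the path, the blind forecast that the transition state would be central does not hold: judged by how far the bond changes have come at the transition state, 39% on average (under 40% early, over 60% late), the transition state is early; the per cent of the stretch says where it lies on the way, which is another measure.

And how high does that saddle point stand? The calculation gives a barrier of 17.8 kcal/mol in electronic energy above the complex of the two partners at ωB97M-V/def2-TZVP//B3LYP-D3(BJ)/ma-def2-SVP (with p functions on hydrogen) in a conductor-like polarizable continuum model of acetonitrile. Beside it stands a barrier of 10.9 kcal/mol in electronic energy above the complex of the two partners at B3LYP-D3(BJ)/ma-def2-SVP (with p functions on hydrogen) in a conductor-like polarizable continuum model of acetonitrile. The blind forecast of 22.0 kcal/mol for the barrier in electronic energy above the complex of the two partners at B3LYP-D3(BJ)/ma-def2-SVP (with p functions on hydrogen) in a conductor-like polarizable continuum model of acetonitrile was 11.1 kcal/mol too high.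

Now take each bond on its own terms. Where is C9-Cl1 half changed? C9-Cl1 is half changed at 39% of the stretch of the path in which the bonds change. And N4-C9? N4-C9 is half changed at 56% of that stretch. For the sequence of the two, the blind forecast that C9-Cl1 would change before N4-C9 along the path has the numbers leaning in its favour: they put C9-Cl1 ahead, though not by enough on every measure for a firm call.

Does anything interrupt the path between the two minima? The forecast that the path would run in one stage holds: the path has a single stage.

What remains of C9-Cl1 at the close of the stretch, and what has become of N4-C9? 99% into the stretch of the path in which the bonds change, the electronic energy at B3LYP-D3(BJ)/ma-def2-SVP (with p functions on hydrogen) in a conductor-like polarizable continuum model of acetonitrile stands at 12.2 kcal/mol below the complex of the two partners; N4-C9 is 1.65 Å long (bond order 0.85), C9-Cl1 is 2.92 Å long (0.03).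

The point at 99% of that stretch is not the path's end: its energy stands 13.3 kcal/mol above the minimum at the product end of the path. The calculation gives a reaction energy in electronic energy between the minima at the two ends of the path at B3LYP-D3(BJ)/ma-def2-SVP (with p functions on hydrogen) in a conductor-like polarizable continuum model of acetonitrile that comes to -25.5 kcal/mol.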